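A: The groups around the reacting atoms come straight from the drawing, `O(c1ccc(cc1)[C@@H]1N(C)OC(=O)[C:3]1=[CH2:8])C.[C:4](C)(C)C>>c1cc(ccc1OC)[C@H]1[C:3]([CH2:8][C:4](C)(C)C)C(=O)ON1C`. C3 stands in the ring, bonded to the ring carbonyl carbon and to the ring carbon that bears the aryl group with its methoxy group. C8 is a methylene end with two hydrogens. C4 carries three methyl groups.

B: And the ring itself?

A: It has five atoms, among them a nitrogen with a methyl group, bonded to the ring oxygen.

B: Which bonds change?

A: C8-C4 forms, and C8-C3 turns into a single bond.

In kind, the step is an attack of a carbon radical at the methylene end of an alkene that bears a carbonyl group.

B: What does the drawn product hold at C3?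

A: The radical centre, next to the ring carbonyl group, and C8 joins C3 to the new tert-butyl group.

B: How far apart are C8 and C4 at the saddle point?

A: The optimised structure shows C8-C4 measuring 2.37 Å in the transition state, beside C8-C4 of length 1.55 Å at the path's end.

B: What happens to the alkene bond?

A: That bond shows a C8-C3 length of 1.32 Å at the start of the path, a C8-C3 distance of 1.34 Å in the transition structure and a C8-C3 distance of 1.48 Å in the path's last minimum.

B: How high does the barrier lie?

A: The geometries and energies were computed with a neural network potential named OrbMol v2. For the energies, the measure is gas-phase free energy (298 K, 1 atm, low modes after Grimme), from the partners' complex. The calculation returns a 3.2 kcal/mol barrier. The start is one located arrangement of the partners, in one conformer, which need not be the lowest.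

B: And the balance of the step?

A: The step has a -23.0 kcal/mol reaction energy between the minima at either end. The potential imitates ωB97M-V in def2-TZVPD.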